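How close can someone come to this transition state with nothing but the drawn structures in hand?

Let us begin with what the forecaster could see, and what not. It had the drawn reaction in front of it: `[CH:9]#[N+:8][O-:6].CN(C)[C:1]#[C:2]C>>CN(C)[c:1]1[cH:9][n:8][o:6][c:2]1C`. It also knew which bonds change. Every computed number stayed hidden from it.

As drawn, from left to right, this step is a 1,3-dipolar cycloaddition of a nitrile oxide to an alkyne.

Partner A is `[CH:9]#[N+:8][O-:6]`, which bears O6, N8 and C9, and partner B is `C[C:2]#[C:1]N(C)C`, which bears C1 and C2. The drawing has C9-C1 and O6-C2 as the two bonds that form. C1 bears a dimethylamino group, and C2 bears a methyl group. The product is drawn with a five-membered ring.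

From these structures the forecaster reasoned that the dimethylamino group would push electron density through C1 onto C2. That would make C2 the nucleophilic end of the alkyne and would leave C1 comparatively poor in electrons. On partner A, C9 was expected to be the electrophilic end, and O6 was expected to be the nucleophilic end. Joining C9 to C1 and O6 to C2 should therefore be a mismatch of charges. The forecaster judged that this mismatch would raise the barrier, and that the activated alkyne and the small dipole would keep it from being prohibitive. It reasoned that closing the ring should release a great deal of energy, so the transition state should come early with long forming bonds. The forecaster concluded that C9-C1 should be the shorter of the two forming bonds, and that O6-C2 should trail with the methyl group on C2 slowing the oxygen a little.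

Now we can open the calculation. Its saddle point has a single imaginary frequency of 469i cm-1. For the energies, unless something else is named, barriers are counted from the complex of the two partners and given in enthalpy, in the gas phase, at ωB97M-V/def2-TZVP//B3LYP-D3(BJ)/def2-SVP. The climb from the complex comes out as a 22.3 kcal/mol barrier at ωB97M-V/def2-TZVP//B3LYP-D3(BJ)/def2-SVP in the gas phase, in enthalpy, above the complex of the two partners. The blind forecast of 14.0 kcal/mol for the barrier in enthalpy above the complex of the two partners at ωB97M-V/def2-TZVP//B3LYP-D3(BJ)/def2-SVP in the gas phase was 8.3 kcal/mol too low. The step as a whole comes with a reaction energy of -79.5 kcal/mol at ωB97M-V/def2-TZVP//B3LYP-D3(BJ)/def2-SVP in the gas phase, in enthalpy, between the minima at the two ends of the path.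

Next, the geometry. Take the new carbon-carbon bond: the optimised structure has C9-C1 at 2.27 Å at the transition state, and the forecast of 2.20 Å for C9-C1 was 0.07 Å too short, which counts as a hit. The product end has C9-C1 at 1.43 Å at the product end of the path. The new carbon-oxygen bond stands with O6-C2 at 2.30 Å at the transition state. The forecast of 2.55 Å for O6-C2 was 0.25 Å too long. Its product value is O6-C2 at 1.35 Å at the product end of the path.

What about the frontier orbitals of the two partners? Partner B offers the HOMO of partner B at -5.2 eV at B3LYP-D3(BJ)/def2-SVP, and partner A offers the LUMO of partner A at 0.3 eV at B3LYP-D3(BJ)/def2-SVP. The gap from the HOMO of partner A to the LUMO of partner B at B3LYP-D3(BJ)/def2-SVP, 9.0 eV, is larger than the gap from the HOMO of partner B to the LUMO of partner A at B3LYP-D3(BJ)/def2-SVP, 5.6 eV.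

To follow the electrons and the bonds, one convention is needed: by bond order is meant the Wiberg bond order in the IAO basis, by charge the IAO charge, at B3LYP-D3(BJ)/def2-SVP. Partner B has given up 0.08 e of charge at the transition state, and partner A has taken up 0.08 e of charge at the transition state. The two new bonds appear as C9-C1 with a bond order of 0.27 at the transition state and O6-C2 with a bond order of 0.21. The bonds already present in the partners appear as N8-O6 with a bond order of 1.43, C9-N8 with a bond order of 2.13 and C1-C2 with a bond order of 2.43. C9-C1 has covered 22% of the way to its product bond order, and O6-C2 has covered 19% of the way to its product bond order. On average the two forming bonds stand at 20% of their change in bond order.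

That brings us to the position of the saddle point on the path. The blind forecast that the transition state would be early holds: the transition state is early.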